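What the forecaster could see was a pair of drawn structures, the list of bonds that change, and the method to be used. What stayed hidden was every number: no energy, no distance, no bond order. The starting material is `C=C(C=O)/C(N)=C\N`, and with labels on the reacting atoms it reads `C=[C:1]([CH:8]=O)/[C:7](N)=[CH:4]\N`. The product is `C=[C:1]=[C:7](N)[CH:4](N)[CH:8]=O`.

Reading the drawings takes a minute. The formyl carbon C8 sits on C1 in the reactant and on C4 in the product. So C1-C8 breaks and C8-C4 forms. C7 lies between the two ends and carries an amino group. C4 carries the other amino group. C7-C4 drops to a single bond, and C7-C1 rises to a double bond. C1 already has a double bond to a terminal methylene carbon, so in the product it is the middle carbon of an allene. The reacting atoms C1, C7, C4 and C8 make up a ring of four atoms at the transition state.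

From these drawings the forecaster reasoned that the formyl carbon would have to travel across C7, kept by both C1 and C4 on the way. It thought that C4 should act as a nucleophilic carbon and that C8 should act as the electrophilic partner. The amino groups were expected to ease the shift, so the forecaster judged that the barrier would be tempered by them. The forecaster argued that the product should cost energy, since the conjugation of the reactant would be given up for an allene and an isolated aldehyde. A step that costs energy should, in the forecaster's view, have a transition state that comes late. On the distances, the forecaster pictured the breaking bond as stretched past a normal single bond and expected the forming bond to be the shorter of the two.

Now to the optimised structures, starting with the geometry. The bond that has to go starts with C1-C8 at 1.49 Å at the reactant end of the path. At the saddle point the calculation places C1-C8 at 1.89 Å at the transition state. The forecast of 2.15 Å for C1-C8 was 0.26 Å too long. The new bond is the other side of the four-membered ring, and the saddle point has C8-C4 at 1.85 Å. For this distance, the forecast of 2.00 Å for C8-C4 was 0.15 Å too long, which counts as a hit. In the finished product the calculation leaves C8-C4 at 1.53 Å at the product end of the path. The vibration that carries the molecule over the top has a single imaginary frequency of 643i cm-1.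

How far along are the bonds at that point? A word on definitions comes before the answer: the charges are IAO charges and the bond orders are of Wiberg's kind, in the IAO basis, at B3LYP-D3(BJ)/def2-SVP. The formyl carbon is tied to its two neighbours with a bond order of 0.54 for C8-C4 at the transition state and a bond order of 0.53 for C1-C8. The two bonds of the carbon backbone show a bond order of 1.16 for C7-C1 and a bond order of 1.13 for C7-C4. Expressed as progress, on average the two forming and breaking bonds stand at 54% of their change in bond order. As for the course of the path, along the path the bonds change in one stage. On the position of the saddle point, the blind forecast that the transition state would be late does not hold: the saddle point is central.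

That leaves the energies, and the convention for them is this: barriers are counted from the minimum at the reactant end of the path; unless something else is named they are given in electronic energy, in the gas phase, at ωB97M-V/def2-TZVP//B3LYP-D3(BJ)/def2-SVP. From one end of the path to the other the computed structures give a 16.8 kcal/mol reaction energy in electronic energy between the minima at the two ends of the path at ωB97M-V/def2-TZVP//B3LYP-D3(BJ)/def2-SVP in the gas phase. The height of the saddle point was checked with three functionals. The geometry method itself yields a barrier in electronic energy above the minimum at the reactant end of the path at B3LYP-D3(BJ)/def2-SVP in the gas phase that comes to 62.2 kcal/mol. A second functional returns a barrier in electronic energy above the minimum at the reactant end of the path at M06-2X/def2-TZVP//B3LYP-D3(BJ)/def2-SVP in the gas phase that comes to 59.7 kcal/mol. The third is the reference, with a barrier in electronic energy above the minimum at the reactant end of the path at ωB97M-V/def2-TZVP//B3LYP-D3(BJ)/def2-SVP in the gas phase that comes to 59.9 kcal/mol. Against that figure, the blind forecast of 36.0 kcal/mol for the barrier in electronic energy above the minimum at the reactant end of the path at ωB97M-V/def2-TZVP//B3LYP-D3(BJ)/def2-SVP in the gas phase was 23.9 kcal/mol too low.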